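What the forecaster could see was the pair of drawn structures, the list of bonds that change, the level of theory and the medium; what it could not see was any number of the calculation. The reactant `CCC[C:7]1(O)[N:4]=[CH:9]1` is a three-membered ring of C7, N4 and C9. C7 carries a hydroxyl group and a propyl chain, and C9 is drawn with a double bond to N4. In the product `CCC[C:7](O)=[N+:4]=[CH-:9]` the ring is open: C7-C9 breaks, and C7-N4 rises to a double bond. N4 then bears a formal positive charge at the centre of the chain and C9 a formal negative charge at its end.

The forecaster reasoned that the oxygen lone pair on C7 would donate into the carbon-nitrogen fragment as positive character develops there. It reasoned that this donation should bring down both the open dipole and the transition state leading to it. The opening of the small ring was expected to help the barrier in the same direction. Against this, the forecaster argued that a sigma bond would have to be given up outright and that the open dipole should lie above the cyclic reactant. The forecaster inferred that the transition state should resemble the product, with C7-C9 expected to be stretched beyond an ordinary single bond.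

The geometry comes before the energies. The calculation gives C7-C9 measuring 1.45 Å at the reactant end of the path and C7-C9 measuring 2.00 Å at the transition state. On this length, the forecast of 2.05 Å for C7-C9 came out 0.05 Å too long, which counts as a hit.

How far has the bond come by then in electronic terms? Here by bond order is meant the Wiberg bond order in the IAO basis, by charge the IAO charge, at B3LYP-D3(BJ)/def2-SVP. The saddle point, in which the reacting atoms still form a ring of three atoms, shows C7-C9 with a bond order of 0.34 at the transition state and C7-N4 with a bond order of 1.25. According to the calculation, C7-C9 stands at 84% of its change in bond order, and along the path the bonds change in one stage. The charges can be followed on the two carbon atoms of the breaking bond. For C9 the calculation gives a charge of -0.03 e on C9 at the reactant end of the path and a charge of -0.25 e on C9 at the transition state. For C7 it gives a charge of 0.30 e on C7 at the reactant end of the path and a charge of 0.44 e on C7 at the transition state. On the position of the saddle point along the path, the blind forecast that the transition state would be late holds: the transition state is late.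

The energies remain, and a convention is needed for them: barriers are counted from the minimum at the reactant end of the path; unless something else is named they are given in electronic energy, in the gas phase, at ωB97M-V/def2-TZVP//B3LYP-D3(BJ)/def2-SVP. Between ring and open chain the calculation gives a reaction energy of 12.6 kcal/mol in electronic energy between the minima at the two ends of the path at ωB97M-V/def2-TZVP//B3LYP-D3(BJ)/def2-SVP in the gas phase. For the climb itself, two other functionals applied to the same geometries are given alongside. One gives a barrier of 33.4 kcal/mol in electronic energy above the minimum at the reactant end of the path at B3LYP-D3(BJ)/def2-SVP in the gas phase. The other gives a barrier of 37.6 kcal/mol in electronic energy above the minimum at the reactant end of the path at M06-2X/def2-TZVP//B3LYP-D3(BJ)/def2-SVP in the gas phase. The reference calculation gives a barrier of 34.0 kcal/mol in electronic energy above the minimum at the reactant end of the path at ωB97M-V/def2-TZVP//B3LYP-D3(BJ)/def2-SVP in the gas phase. On the barrier, the blind forecast of 36.0 kcal/mol for the barrier in electronic energy above the minimum at the reactant end of the path at ωB97M-V/def2-TZVP//B3LYP-D3(BJ)/def2-SVP in the gas phase came out 2.0 kcal/mol too high, which counts as a hit.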